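Exam question: follow this step along its path from the reactant end to the product end, and say where its transition state lies and how high its barrier is.

Answer: the reactant end of the path holds `CO[C:2](=[CH2:7])[CH-:4][N+:9](C1CCC1)=[CH2:1]`. Its backbone runs C1, N9, C4, C2, C7. N9 carries the formal positive charge, bears the cyclobutyl ring and is double-bonded to the methylene carbon C1. C4 carries the formal negative charge and one hydrogen, and it is singly bonded to N9 and to C2. C2 bears the methoxy group and is double-bonded to the second methylene carbon, C7. The methylene carbons C1 and C7 are the two ends of this backbone, so joining them closes a ring.

The step as drawn is `CO[C:2](=[CH2:7])[CH-:4][N+:9](C1CCC1)=[CH2:1]>>CO[C:2]1=[CH:4][N:9](C2CCC2)[CH2:1][CH2:7]1`. Reading the two sides against each other, C1-C7 forms as a new bond. C4-C2 rises to a double bond. N9-C1 drops to a single bond, and C2-C7 drops to a single bond. The right-hand side is `CO[C:2]1=[CH:4][N:9](C2CCC2)[CH2:1][CH2:7]1`, a molecule with a five-membered ring and no formal charges. In it C2 holds the methoxy group and a double bond to C4, N9 holds the cyclobutyl ring and single bonds to C4 and C1, and C7 lies between C1 and C2.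

As drawn, from left to right, this step is a 1,5-electrocyclisation of a C-vinyl azomethine ylide.

Now the path itself. The setting, unless another is named: electronic energy, B3LYP-D3(BJ)/def2-SVP, the gas phase, with a barrier measured from the minimum at the reactant end of the path. By bond order is meant the Wiberg bond order in the IAO basis. The path has a single stage.

The atoms to look at on the climb are C1 and C7. 25% into the stretch of the path in which the bonds change, the electronic energy at B3LYP-D3(BJ)/def2-SVP in the gas phase stands at 8.3 kcal/mol above the minimum at the reactant end of the path; C1-C7 is 2.66 Å long (bond order 0.28).

Where does the transition state lie? The transition state comes at 39% of the stretch of the path in which the bonds change. How far has the bond change come at the transition state? Judged by how far the bond change has come at the transition state, 30% (under 40% early, over 60% late), the transition state is early; the per cent of the stretch says where it lies on the way, which is another measure. How long is C1-C7 at the transition state? 39% into the stretch of the path in which the bonds change, the electronic energy at B3LYP-D3(BJ)/def2-SVP in the gas phase stands at 9.5 kcal/mol above the minimum at the reactant end of the path; C1-C7 is 2.48 Å long (bond order 0.41).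

How high is the barrier? The calculation gives a barrier of 9.5 kcal/mol above the minimum at the reactant end of the path, in electronic energy at B3LYP-D3(BJ)/def2-SVP in the gas phase. Beside it stands a barrier of 9.6 kcal/mol above the minimum at the reactant end of the path, in electronic energy at ωB97M-V/def2-TZVP//B3LYP-D3(BJ)/def2-SVP in the gas phase.

At what point of the stretch has C1-C7 made half of its change? C1-C7 has made half of its change by 54% of the stretch of the path in which the bonds change.

Back to C1 and C7. 98% into the stretch of the path in which the bonds change, the electronic energy at B3LYP-D3(BJ)/def2-SVP in the gas phase stands at 24.2 kcal/mol below the minimum at the reactant end of the path; C1-C7 is 1.70 Å long (bond order 0.96). The path goes on beyond the point at 98% of that stretch: the energy there is still 13.6 kcal/mol above the minimum at the product end of the path. The step comes with a -37.8 kcal/mol reaction energy between the minima at the two ends of the path, in electronic energy at B3LYP-D3(BJ)/def2-SVP in the gas phase.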